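Picture somebody who sees two carbon-nitrogen double bonds and is told they close into a ring. The forecaster thought at once of a four-membered ring with carbons and nitrogens in alternation. It reasoned that such a closure would not run smoothly. The two new bonds should therefore advance very unequally, and the barrier should be high.

Before we go on, you need names for the two molecules: partner A is `C/[CH:8]=[N:6]/O`, which bears N6 and C8, and partner B is `N/[CH:2]=[N:4]\N`, which bears C2 and N4. As drawn, C8 carries a methyl group and N6 a hydroxyl group, while C2 and N4 each carry an amino group. The bonds C8-N4 and N6-C2 are the two that form. The double bonds C8-N6 and C2-N4 each drop to a single bond in the drawn product.

Which of the new bonds would go ahead? The forecaster reasoned that C8 should be electrophilic, since the nitrogen next to it bears the hydroxyl group. It thought that N4 would be the best nucleophile of the four reacting atoms, since its amino neighbour should push electron density onto it. The contact between C8 and N4 was expected to look like a stretched single bond at the saddle point. The forecaster argued that N6 should be a weak nucleophile and that C2 would be stabilised by its two nitrogen neighbours. That second contact was expected to remain long. With one bond largely made and the other only beginning, the forecaster concluded that the transition state should be central. For the barrier, the forecaster judged that the amino groups could ease the charge separation but could not make the closure cheap.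

Now to the calculation, geometry first. Where does the nucleophilic nitrogen stand at the saddle point? The optimised structure has C8-N4 at 1.51 Å at the transition state, and the ring itself shows C8-N4 at 1.48 Å at the product end of the path. The blind forecast of 1.95 Å for C8-N4 at the transition state was 0.44 Å too long. And the other contact? Across the four-membered ring of reacting atoms the computed geometry places N6-C2 at 2.39 Å. On this distance, the forecast of 2.35 Å for N6-C2 was 0.04 Å too short, which counts as a hit.

What moves when the system crosses the top? The saddle point has a single imaginary frequency of 383i cm-1, and of the stretching of the two forming bonds in the imaginary mode, N6-C2 makes up 89%.

How far have the bonds come electronically? A word on definitions: the charges are IAO charges and the bond orders are of Wiberg's kind, in the IAO basis, at B3LYP-D3(BJ)/def2-SVP. By that measure C8-N4 has covered 91% of the way to its product bond order at the transition state, whereas N6-C2 has covered 35% of the way to its product bond order. The old double bonds can be followed too: the calculation finds a C8-N6 bond order of 1.09 and a C2-N4 bond order of 1.27. You can also look at the average, for which the two forming bonds have made 63% of their change in bond order on average. As to where the saddle point sits on the path, the blind forecast that the transition state would be central does not hold: this is a late transition state.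

Finally the height of the climb. You need the convention here: the level is ωB97M-V/def2-TZVP//B3LYP-D3(BJ)/def2-SVP in the gas phase and the energies are given in electronic energy, unless something else is named; a barrier is counted from the separated molecules. What does the closure cost? The computed result is a barrier of 48.1 kcal/mol in electronic energy above the separated molecules at ωB97M-V/def2-TZVP//B3LYP-D3(BJ)/def2-SVP in the gas phase. The blind forecast of 36.0 kcal/mol for the barrier in electronic energy above the separated molecules at ωB97M-V/def2-TZVP//B3LYP-D3(BJ)/def2-SVP in the gas phase was 12.1 kcal/mol too low.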